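`c1coc(/[CH:6]=[CH:5]/[CH:8]=[CH2:3])c1.FC(F)[CH:4]=[O:1]`

The question is what becomes of the barrier and the transition state of this exo cycloaddition when the 2-furyl group on C6 is exchanged for a 4-fluorophenyl group.

The 2-furyl member is drawn as `c1coc(/[CH:6]=[CH:5]/[CH:8]=[CH2:3])c1.FC(F)[CH:4]=[O:1]>>FC(F)[C@H:4]1[C@H:6](c2ccco2)[CH:5]=[CH:8][CH2:3][O:1]1`, and the 4-fluorophenyl member as `Fc1ccc(/[CH:6]=[CH:5]/[CH:8]=[CH2:3])cc1.FC(F)[CH:4]=[O:1]>>Fc1ccc([C@@H:6]2[CH:5]=[CH:8][CH2:3][O:1][C@H:4]2C(F)F)cc1`. The aldehyde `[O:1]=[CH:4]C(F)F` is the same in both, and its carbon C4 carries a difluoromethyl group beside its double bond to O1. The diene chain runs through C6, C5, C8 and C3. The group that varies sits directly on C6, a diene terminus and an atom that gains a bond. The other terminus, C3, is an unsubstituted methylene end. Nothing else differs between the members. Two bonds form, C6-C4 and C3-O1, and the drawn product holds a six-membered ring of C6, C5, C8, C3, O1 and C4. In that product, C5-C8 rises to a double bond, while C6-C5, C8-C3 and C4-O1 each drop to a single bond.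

The forecaster reasoned that the difluoromethyl group would make the aldehyde the electron acceptor and the diene the electron donor. The barrier should fall as the diene becomes more electron-rich. The 2-furyl ring should feed electron density into the diene through its ring oxygen. The 4-fluorophenyl ring should leave the diene less electron-rich than the furyl ring would. The forecaster expected the 2-furyl member to have the lower barrier and guessed a value for the gap between the two.

Unless something else is named, barriers are counted from the separated molecules and given in electronic energy, in the gas phase, at ωB97M-V/def2-TZVP//B3LYP-D3(BJ)/def2-SVP. The blind forecast that the 2-furyl member would have the lower barrier does not hold: the barrier in electronic energy above the separated molecules at ωB97M-V/def2-TZVP//B3LYP-D3(BJ)/def2-SVP in the gas phase for the 4-fluorophenyl member, 21.6 kcal/mol, is lower than that for the 2-furyl member, 22.9 kcal/mol. On the size of the gap, the blind forecast of 1.5 kcal/mol for the gap by which the 2-furyl member would lie below the other, both barriers taken in electronic energy above the separated molecules at ωB97M-V/def2-TZVP//B3LYP-D3(BJ)/def2-SVP in the gas phase, came out 2.8 kcal/mol too large. For the pair as drawn, the barrier in electronic energy above the separated molecules at ωB97M-V/def2-TZVP//B3LYP-D3(BJ)/def2-SVP in the gas phase of the 4-fluorophenyl member lies 1.3 kcal/mol below that of the 2-furyl member.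

Bond orders are Wiberg bond orders in the IAO basis, at B3LYP-D3(BJ)/def2-SVP. The transition states come next. At C6-C4, the bond forming at the carbon that carries the varied group, the question is how far it has come. The same question goes to C3-O1, the bond forming at the methylene end. Set side by side, the two members are about the same in the mean share of their change in bond order that the two forming bonds have made, the share of its change in bond order that C6-C4 has made, the share of its change in bond order that C3-O1 has made and the synchronicity, all at the transition state. Taking the two forming bonds against each other, at the transition state of the 2-furyl member, C3-O1 and C6-C4 are about equally far along. As for the place of the saddle point on the path, the transition state is central in both members.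

The step ends at the ring products `FC(F)[C@@H]1OCC=C[C@H]1c1ccco1` and `Fc1ccc([C@@H]2C=CCO[C@H]2C(F)F)cc1`. At that end of the path, the reaction energy in electronic energy between the separate, relaxed molecules of the two sides at ωB97M-V/def2-TZVP//B3LYP-D3(BJ)/def2-SVP in the gas phase for the 4-fluorophenyl member, -30.2 kcal/mol, is lower than that for the 2-furyl member, -27.7 kcal/mol. One comparison remains: the barrier in electronic energy above the separated molecules at B3LYP-D3(BJ)/def2-SVP in the gas phase for the 2-furyl member, 16.0 kcal/mol, is higher than that for the 4-fluorophenyl member, 14.8 kcal/mol.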